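Look first at what sits around the reacting atoms in `O=[C:3]([CH:6]=[O:2])[CH:8](O)[NH2:5]`. C8 carries three things: a hydroxyl group, the amino nitrogen N5 with its hydrogen H5, and the ketone carbon C3. C3 in turn is joined to the aldehyde carbon C6, whose oxygen is O2. Count round from H5 through N5, C8, C3, C6 and O2, and you have a ring of six atoms.

What has to happen to reach `[H]/[N:5]=[CH:8]\O` and `O=[C:3]=[CH:6][OH:2]`? O2-H5 forms. N5-H5 breaks. C8-C3 breaks, so the molecule falls into two fragments. C8-N5 rises to a double bond, C3-C6 rises to a double bond, and C6-O2 drops to a single bond.

What would you expect with only the structures before you? A forecaster who saw no number reasoned as follows. The forecaster thought that the nitrogen lone pair would push readily into the new imine bond, and that the hydroxyl group on C8 would steady that fragment. It reasoned that the ketene fragment should be a poorly stabilised product, so the step should lack a strong drive and the barrier should be high. On timing, the forecaster argued that hydrogen is light and its bond to nitrogen polar, so N5-H5 should stretch before C8-C3 lengthens. The forecaster judged the reaction to be neither strongly downhill nor strongly uphill, so the transition state should lie midway. It expected a single stage with no resting place on the way.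

Now walk along the path. Two conventions come in here. On energies: unless something else is named, an energy here is an electronic energy at B3LYP-D3(BJ)/def2-SVP in the gas phase, and a barrier is counted from the minimum at the reactant end of the path. On bonds: the bond orders are of Wiberg's kind, in the IAO basis.

Where do the three bonds stand on the way up? Keep your eye on the carbon-carbon distance and on the hydrogen: 24% into the stretch of the path in which the bonds change, the electronic energy at B3LYP-D3(BJ)/def2-SVP in the gas phase stands at 27.3 kcal/mol above the minimum at the reactant end of the path; O2-H5 is 1.96 Å long (bond order 0.03), N5-H5 is 1.01 Å long (0.88), C8-C3 is 1.89 Å long (0.66).

Next, go on toward the top and ask where H5 now sits between its two partners. The calculation gives a point just beyond the summit: 74% into that stretch the energy stands at 40.5 kcal/mol; O2-H5 is 1.35 Å long (bond order 0.31), N5-H5 is 1.17 Å long (0.58), C8-C3 is 2.44 Å long (0.16).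

And where is the summit itself? In the calculation, the transition state lies at 70% of the stretch of the path in which the bonds change. There, at the transition state, N5-H5 is less advanced than C8-C3, and N5-H5 and O2-H5 are about equally far along at the transition state.

Which bond moves when? For the carbon-carbon bond, C8-C3 reaches half of its change at 43% of the stretch of the path in which the bonds change. For the bond from nitrogen to hydrogen, N5-H5 reaches half of its change at 76% of that stretch. On the sequence: the blind forecast that N5-H5 would change before C8-C3 along the path does not hold: along the path N5-H5 lags behind C8-C3.

How many stages does the path have? On that point, the forecast that the path would run in one stage holds: the path runs in one stage. On the position of the summit, the forecast that the transition state would be central holds: judged by how far the bond changes have come, the transition state is central.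

How high is the climb? The path itself shows a barrier of 40.9 kcal/mol in electronic energy above the minimum at the reactant end of the path at B3LYP-D3(BJ)/def2-SVP in the gas phase. A single-point energy on the same geometries gives a barrier of 48.3 kcal/mol in electronic energy above the minimum at the reactant end of the path at ωB97M-V/def2-TZVP//B3LYP-D3(BJ)/def2-SVP in the gas phase. As for the height, the blind forecast of 36.0 kcal/mol for the barrier in electronic energy above the minimum at the reactant end of the path at B3LYP-D3(BJ)/def2-SVP in the gas phase came out 4.9 kcal/mol too low.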